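Notes to self on this step: `[H]/N=[CH:1]\[CH3:5].C=C[N:9](C)[CH3:6]>>[H]/N=[CH:1]\[N@+:9](C)(C=C)[CH2-:6].[CH4:5]`.

I start with the frontier orbital energies. Convention for these notes: energies are given in electronic energy at ωB97M-V/def2-TZVP//B3LYP-D3(BJ)/def2-SVP in the gas phase, unless something else is named, and a barrier is counted from the separated molecules. Partner A is `C=C[N:9](C)[CH3:6]`, which bears H6, C6 and N9, and partner B is `[H]/N=[CH:1]\[CH3:5]`, which bears C1 and C5. Partner A has the HOMO of partner A at -5.3 eV at B3LYP-D3(BJ)/def2-SVP and the LUMO of partner A at 1.1 eV at B3LYP-D3(BJ)/def2-SVP. Partner B has the HOMO of partner B at -7.1 eV at B3LYP-D3(BJ)/def2-SVP and the LUMO of partner B at 0.0 eV at B3LYP-D3(BJ)/def2-SVP. Which filled orbital sits closer to the empty orbital of the other molecule? The gap from the HOMO of partner B to the LUMO of partner A at B3LYP-D3(BJ)/def2-SVP, 8.1 eV, is larger than the gap from the HOMO of partner A to the LUMO of partner B at B3LYP-D3(BJ)/def2-SVP, 5.3 eV.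

Now the drawing. N9 is the nitrogen of partner A and carries a vinyl group, a methyl group and the methyl carbon C6, which holds H6. C1 in partner B carries a double bond to nitrogen, one hydrogen and the methyl carbon C5. Two bonds form, H6-C5 and N9-C1, and two break, C6-H6 and C5-C1. In the main product N9 has a formal plus charge and C6 a formal minus charge, and C1 keeps its double bond to nitrogen. C5 leaves as methane, with H6 on it. So one hydrogen and one carbon change partners here. Do all four bonds change in one stretch of the path? How far has each come at the saddle point?

The optimised saddle point has H6-C5 at 1.48 Å and N9-C1 at 1.56 Å and C6-H6 at 1.35 Å and C5-C1 at 2.62 Å at the transition state. The bond orders are of Wiberg's kind, in the IAO basis and the charges are IAO charges, at B3LYP-D3(BJ)/def2-SVP. For the heavy-atom bonds, N9-C1 has covered 91% of the way to its product bond order at the transition state, and C5-C1 has covered 85% of the way to its product bond order. For the travelling hydrogen, C6-H6 has covered 47% of the way to its product bond order, and H6-C5 has covered 45% of the way to its product bond order. As for the sequence, along the path N9-C1 changes before C6-H6, and along the path C6-H6 and H6-C5 change together. The path has a single stage. Where on that path does the saddle point lie? The four forming and breaking bonds have made 67% of their change in bond order on average at the transition state, and the saddle point is late.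

What moves in the reaction mode? The calculation has a single imaginary frequency of 1257i cm-1. H6-C5 makes up 53% of the stretching of the four forming and breaking bonds in the imaginary mode, and C6-H6 makes up 47% of the stretching of the four forming and breaking bonds in the imaginary mode.

How does the charge shift? The nitrogen starts with a charge of -0.17 e on N9 at the reactant end of the path and reaches a charge of 0.05 e on N9 at the transition state. The methyl carbon on C1 starts with a charge of -0.42 e on C5 at the reactant end of the path and reaches a charge of -0.69 e on C5 at the transition state.

How high is the climb? The computed answer is a barrier in electronic energy above the separated molecules at ωB97M-V/def2-TZVP//B3LYP-D3(BJ)/def2-SVP in the gas phase that comes to 98.7 kcal/mol. Which partner pays for the bending? The electronic distortion energy of partner A at B3LYP-D3(BJ)/def2-SVP in the gas phase, 31.1 kcal/mol, is smaller than that of partner B, 114.3 kcal/mol. Between the bent partners the calculation has an electronic interaction energy of -50.1 kcal/mol between the two distorted partners at the transition state at B3LYP-D3(BJ)/def2-SVP in the gas phase.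

Where does the step end? It closes with a 66.9 kcal/mol reaction energy in electronic energy between the separate, relaxed molecules of the two sides at ωB97M-V/def2-TZVP//B3LYP-D3(BJ)/def2-SVP in the gas phase.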